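Let us begin with what is on the board. The reaction as drawn for the first member is `c1ccc([C:8]#[N+:1][CH2-:9])cc1.CC(C)[C:6]#[CH:7]>>CC(C)[C:6]1=[CH:7][C:8](c2ccccc2)=[N:1][CH2:9]1`. The reactant `[CH2-:9][N+:1]#[C:8]c1ccccc1` carries a phenyl ring on C8, with N1 next to it and the methylene end C9 beyond that. The alkyne `[CH:7]#[C:6]C(C)C` has a terminal carbon C7, and its inner carbon C6 bears the isopropyl group. In the second member the alkyne is `[CH:7]#[C:6]c1ccccn1`, and a 2-pyridyl ring stands on C6 in place of the isopropyl group. Everything else stays as it was. Two bonds form: C8-C7 and C9-C6. The product `CC(C)C1=CC(c2ccccc2)=NC1` is a five-membered ring with one nitrogen in it. We have changed the group, then, on an atom that gains a bond.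

What should that change do? From the structures alone, the forecaster reasoned that the step would be governed by the high-lying occupied orbital of the phenyl reactant meeting the empty orbital of the alkyne. It reasoned that a 2-pyridyl ring would lower that empty orbital and narrow the orbital gap. An isopropyl group would raise it and widen the gap, and it should also stand in the way of C9 at C6. The forecaster concluded that the 2-pyridyl alkyne would have the lower barrier, by a gap of the sort expected on swapping a conjugating ring for an alkyl group.

Unless something else is named, barriers are counted from the separated molecules and given in electronic energy, in the gas phase, at ωB97M-V/def2-TZVP//B3LYP-D3(BJ)/def2-SVP. The blind forecast that the 2-pyridyl member would have the lower barrier holds: the barrier in electronic energy above the separated molecules at ωB97M-V/def2-TZVP//B3LYP-D3(BJ)/def2-SVP in the gas phase for the 2-pyridyl member, 6.1 kcal/mol, is lower than that for the isopropyl member, 9.9 kcal/mol. On the size of the effect, the blind forecast of 4.0 kcal/mol for the gap by which the 2-pyridyl member would lie below the other, both barriers taken in electronic energy above the separated molecules at ωB97M-V/def2-TZVP//B3LYP-D3(BJ)/def2-SVP in the gas phase, came out 0.2 kcal/mol too large, which counts as a hit. Across the pair, the barrier in electronic energy above the separated molecules at ωB97M-V/def2-TZVP//B3LYP-D3(BJ)/def2-SVP in the gas phase of the 2-pyridyl member lies 3.8 kcal/mol below that of the isopropyl member.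

Now we put the two saddle points next to each other. The group stands on C6. The bond to ask about next is C9-C6. In distance, C9-C6 at the transition state of the isopropyl member, 2.51 Å, is shorter than that bond at the transition state of the 2-pyridyl member, 2.65 Å. The bond orders are of Wiberg's kind, in the IAO basis, at B3LYP-D3(BJ)/def2-SVP. In bond order, the share of its change in bond order that C9-C6 has made at the transition state of the isopropyl member, 20%, is larger than that at the transition state of the 2-pyridyl member, 13%.

Then C8-C7, the bond at the terminal carbon. C8-C7 at the transition state of the 2-pyridyl member, 2.35 Å, is shorter than that bond at the transition state of the isopropyl member, 2.45 Å, and the share of its change in bond order that C8-C7 has made at the transition state of the isopropyl member, 18%, and that at the transition state of the 2-pyridyl member, 21%, are about the same.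

We can also read each member on its own. Within the isopropyl member, C8-C7 at the transition state of the isopropyl member, 2.45 Å, is shorter than C9-C6, 2.51 Å, and C9-C6 and C8-C7 are about equally far along at the transition state of the isopropyl member. Within the 2-pyridyl member, C9-C6 at the transition state of the 2-pyridyl member, 2.65 Å, is longer than C8-C7, 2.35 Å. On the path from reactants to product, the transition state is early in both members.

Where does the step end? The reaction energy in electronic energy between the separate, relaxed molecules of the two sides at ωB97M-V/def2-TZVP//B3LYP-D3(BJ)/def2-SVP in the gas phase for the isopropyl member, -96.2 kcal/mol, is higher than that for the 2-pyridyl member, -100.2 kcal/mol. We add one more pair of barriers to the board: the barrier in electronic energy above the separated molecules at B3LYP-D3(BJ)/def2-SVP in the gas phase for the 2-pyridyl member, 2.1 kcal/mol, is lower than that for the isopropyl member, 7.0 kcal/mol.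

Which way does the C9-C6 distance at the transition state go with the barrier in this pair?

In this pair the lower barrier in electronic energy above the separated molecules at ωB97M-V/def2-TZVP//B3LYP-D3(BJ)/def2-SVP in the gas phase goes with the longer C9-C6 distance at the transition state.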